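In `C[N+:5](=[CH2:2])[N-:6]C(=O)c1ccccc1` the positively charged N5 carries a methyl group and the methylene end C2, and the negatively charged N6 carries a benzoyl group. In `FC(F)(F)[C:7]#[CH:8]` C7 carries the trifluoromethyl group and C8 carries a single hydrogen. The step as drawn is `C[N+:5](=[CH2:2])[N-:6]C(=O)c1ccccc1.FC(F)(F)[C:7]#[CH:8]>>C[N:5]1[CH2:2][C:7](C(F)(F)F)=[CH:8][N:6]1C(=O)c1ccccc1`. As drawn, from left to right, this step is a 1,3-dipolar cycloaddition of an azomethine imine to an alkyne. Two bonds form, C2-C7 and N6-C8. C2-N5 drops to a single bond, and C7-C8 drops to a double bond. The product `CN1CC(C(F)(F)F)=CN1C(=O)c1ccccc1` holds a five-membered ring.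

The forecaster reasoned that the benzoyl group on N6 would lower the reactivity of the azomethine imine somewhat. The forecaster thought that the trifluoromethyl group would strongly activate the alkyne. It mistook C2 for the nucleophilic end, which in an azomethine imine is the terminal nitrogen, here N6, and it reasoned that C8 would be the most electrophilic alkyne carbon. From that mistaken premise about C2, the forecaster concluded that attack of C2 on C7 would be a poorer electronic match, and it expected a barrier above that of the opposite orientation. The forecaster argued that a triple bond would be traded for a double bond plus two new sigma bonds, and it expected the formal charges to be quenched. The forecaster judged that these changes would make the reaction energy clearly negative.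

In what follows, the level is ωB97M-V/def2-TZVP//B3LYP-D3(BJ)/def2-SVP in the gas phase and the energies are given in electronic energy, unless something else is named; a barrier is counted from the separated molecules. The calculation finds a 6.5 kcal/mol barrier in electronic energy above the separated molecules at ωB97M-V/def2-TZVP//B3LYP-D3(BJ)/def2-SVP in the gas phase. The blind forecast of 16.0 kcal/mol for the barrier in electronic energy above the separated molecules at ωB97M-V/def2-TZVP//B3LYP-D3(BJ)/def2-SVP in the gas phase lies 9.5 kcal/mol over the calculated value.

The same saddle point carries a different number in each kind of energy. The zero-point correction gives a 7.3 kcal/mol barrier in electronic energy with zero-point energy above the separated molecules at ωB97M-V/def2-TZVP//B3LYP-D3(BJ)/def2-SVP in the gas phase. Enthalpy comes next, with a 7.1 kcal/mol barrier in enthalpy above the separated molecules at ωB97M-V/def2-TZVP//B3LYP-D3(BJ)/def2-SVP in the gas phase. The free energy of activation is the difference in free energy between the transition state and the starting state, taken at a stated temperature and standard state. Its first value is a 19.1 kcal/mol barrier in free energy (harmonic, 1 atm) above the separated molecules at ωB97M-V/def2-TZVP//B3LYP-D3(BJ)/def2-SVP in the gas phase. A different treatment of the low modes yields a 20.4 kcal/mol barrier in free energy (low modes after Grimme, 1 atm) above the separated molecules at ωB97M-V/def2-TZVP//B3LYP-D3(BJ)/def2-SVP in the gas phase. The standard state is the remaining choice, and the harmonic treatment then yields a 17.2 kcal/mol barrier in free energy (harmonic, 1 M) above the separated molecules at ωB97M-V/def2-TZVP//B3LYP-D3(BJ)/def2-SVP in the gas phase. The same change of standard state applied to the other treatment of the low modes gives an 18.5 kcal/mol barrier in free energy (low modes after Grimme, 1 M) above the separated molecules at ωB97M-V/def2-TZVP//B3LYP-D3(BJ)/def2-SVP in the gas phase.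

The count can also start at the reactant end of the path, where the two partners form a complex. From that complex the climb comes out as an 8.9 kcal/mol barrier in electronic energy above the complex of the two partners at ωB97M-V/def2-TZVP//B3LYP-D3(BJ)/def2-SVP in the gas phase. The free-energy count from the same zero stands at an 11.4 kcal/mol barrier in free energy (harmonic, 1 M) above the complex of the two partners at ωB97M-V/def2-TZVP//B3LYP-D3(BJ)/def2-SVP in the gas phase.

The path closes with a -64.3 kcal/mol reaction energy in electronic energy between the minima at the two ends of the path at ωB97M-V/def2-TZVP//B3LYP-D3(BJ)/def2-SVP in the gas phase. The geometry calculation has a -62.5 kcal/mol reaction energy in electronic energy between the minima at the two ends of the path at B3LYP-D3(BJ)/def2-SVP in the gas phase. The two sides show a -66.8 kcal/mol reaction energy in electronic energy between the separate, relaxed molecules of the two sides at ωB97M-V/def2-TZVP//B3LYP-D3(BJ)/def2-SVP in the gas phase. The blind forecast of -50.0 kcal/mol for the reaction energy in electronic energy between the separate, relaxed molecules of the two sides at ωB97M-V/def2-TZVP//B3LYP-D3(BJ)/def2-SVP in the gas phase lies 16.8 kcal/mol over the calculated value.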